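Let us begin with what the forecaster had on the board in front of it: the structures, the bonds that change, the level, the medium and the question. It had no number from the calculation. We stand where it stood and draw the step as it saw it. Here it is, read from left to right: `O=[S@@:8]1[CH2:4][CH:6]=[CH:9][C@H:5](C(F)(F)F)[O:3]1>>O=[S:8]=[O:3].FC(F)(F)/[CH:5]=[CH:9]\[CH:6]=[CH2:4]`.

The step drawn here, read from left to right, is a retro-hetero-Diels-Alder loss of sulfur dioxide from a sultine to a diene.

Let us walk round the ring on the left. S8 carries a doubly bonded oxygen outside the ring and is joined to O3 and C4 inside it. From C4 we pass to C6, across the double bond to C9, on to C5, which bears the trifluoromethyl group, and back through O3 to sulfur: six ring atoms in all. Two bonds break, C4-S8 and C5-O3. On the right, sulfur keeps both oxygens, and O3-S8 rises to a double bond. The four carbons stay in one chain, where C4-C6 and C9-C5 rise to double bonds while C6-C9 drops to a single bond.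

What can be said from this alone? The forecaster reasoned that C4-S8 would be long and weak, with sulfur able to hold the electron pair for the second sulfur-oxygen double bond. It expected the trifluoromethyl group on C5 to withdraw electron density and to resist positive charge at that carbon as C5-O3 stretched. The forecaster pictured C4-S8 stretched far beyond a bonding distance and C5-O3 only moderately lengthened. The forecaster reasoned that the step would cost bonding energy and run uphill in electronic energy. It expected a late transition state that would resemble the products more than the ring. The forecaster thought the trifluoromethyl group should raise the barrier somewhat, and it guessed a figure for that barrier.

Now we turn to the calculation and go to the top of the path. The optimised saddle point carries a single imaginary frequency of 401i cm-1, and the path has a single stage.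

Take the carbon-sulfur bond: we go from C4-S8 at 1.88 Å at the reactant end of the path to C4-S8 at 2.37 Å at the transition state. The forecast of 2.55 Å for C4-S8 came out 0.18 Å too long.

On the other side of the ring we go from C5-O3 at 1.42 Å at the reactant end of the path to C5-O3 at 1.94 Å at the transition state. The forecast of 2.05 Å for C5-O3 came out 0.11 Å too long, which counts as a hit.

Next we want a second measure at the same point. Bond orders are Wiberg bond orders in the IAO basis and charges are IAO charges, at B3LYP-D3(BJ)/def2-SVP. Around the ring we read C4-C6 with a bond order of 1.44 at the transition state and C9-C5 with a bond order of 1.38. Across the middle of the carbon chain we have C6-C9 with a bond order of 1.44, beside O3-S8 with a bond order of 1.11. Then come the two breaking bonds: the bond order of C4-S8 at the transition state, 0.37, and that of C5-O3, 0.39, are about the same.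

One look at the motion across the saddle point: C4-S8 makes up 25% of the stretching of the two breaking bonds in the imaginary mode, and C5-O3 makes up 75% of the stretching of the two breaking bonds in the imaginary mode.

Measured against the two ends of the path, C4-S8 has made 57% of its change in bond order at the transition state, and C5-O3 has made 58% of its change in bond order. The two breaking bonds have made 57% of their change in bond order on average.

Where on the path does the transition state stand? The blind forecast that the transition state would be late does not hold: the transition state is central.

That leaves the energy. What follows is electronic energy at ωB97M-V/def2-TZVP on geometries from B3LYP-D3(BJ)/def2-SVP in the gas phase wherever nothing else is named, with each barrier counted from the minimum at the reactant end of the path. Across the step the calculation places a reaction energy in electronic energy between the minima at the two ends of the path at ωB97M-V/def2-TZVP//B3LYP-D3(BJ)/def2-SVP in the gas phase that comes to 5.6 kcal/mol. The climb to the saddle point comes out as a 32.4 kcal/mol barrier in electronic energy above the minimum at the reactant end of the path at ωB97M-V/def2-TZVP//B3LYP-D3(BJ)/def2-SVP in the gas phase. The blind forecast of 25.0 kcal/mol for the barrier in electronic energy above the minimum at the reactant end of the path at ωB97M-V/def2-TZVP//B3LYP-D3(BJ)/def2-SVP in the gas phase came out 7.4 kcal/mol too low.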